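I start from the drawing: `C/[N+:6]([O-:2])=[CH:1]/c1cccc(Cl)c1.C[C:5]1=[CH:9]C1>>C[N:6]1[O:2][C@H:9]2C[C@@:5]2(C)[C@@H:1]1c1cccc(Cl)c1`. C1 carries one hydrogen and the chlorophenyl ring. N6 stands next to it with a methyl group and O2. On the other partner, C5 carries a methyl group and C9 carries one hydrogen. C5 and C9 share the double bond of a three-membered ring. The third ring atom is a methylene. Now I commit to the bonds. C1-C5 forms. O2-C9 forms. C1-N6 drops to a single bond. C5-C9 drops to a single bond.

As drawn, from left to right, this step is a 1,3-dipolar cycloaddition of a nitrone to an alkene. The ring that holds the reacting double bond sits under the dipole's middle atom, and the group on that ring's reacting carbon points away from that atom.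

I take up a blind forecast made from the structures alone. The forecaster reasoned that a double bond forced into a three-membered ring would be unusually reactive toward a dipole. It expected the bend already present at the ring substituents to reduce the distortion needed to reach the transition state. The forecaster thought that the methyl-bearing C5 beside the aryl-bearing C1 would keep the barrier from vanishing. A trade of two pi bonds for two sigma bonds should release energy even with an ordinary alkene. The forecaster reasoned that the ring would also pay out stored energy on becoming saturated. The step should be strongly exothermic overall.

I need numbers now. The setting, unless another is named: electronic energy, ωB97M-V/def2-TZVP//B3LYP-D3(BJ)/def2-SVP, the gas phase, with a barrier measured from the separated molecules. The saddle point stands at a barrier of 11.4 kcal/mol in electronic energy above the separated molecules at ωB97M-V/def2-TZVP//B3LYP-D3(BJ)/def2-SVP in the gas phase. The blind forecast of 10.0 kcal/mol for the barrier in electronic energy above the separated molecules at ωB97M-V/def2-TZVP//B3LYP-D3(BJ)/def2-SVP in the gas phase proved 1.4 kcal/mol too low, which counts as a hit.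

Next I ask where the count begins. The separated molecules are one zero. The complex of the two partners at the reactant end of the path is another. From that second zero the calculation has a barrier of 17.9 kcal/mol in electronic energy above the complex of the two partners at ωB97M-V/def2-TZVP//B3LYP-D3(BJ)/def2-SVP in the gas phase. I check the distance between the two zeros at the geometry's own level. Counted from the complex of the two partners the barrier in electronic energy at B3LYP-D3(BJ)/def2-SVP in the gas phase is 8.4 kcal/mol higher than counted from the separated molecules. One caution: in a basis of this size each partner borrows the other's basis functions once the two are close, which lowers the complex and the transition state by a few kcal/mol against the separated molecules (basis-set superposition).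

Now I change the method and leave the structures alone. On the geometries optimised at B3LYP-D3(BJ)/def2-SVP, the saddle point's and those of the minima on both sides, the barrier in electronic energy above the separated molecules in the gas phase comes to 6.7 kcal/mol at B3LYP-D3(BJ)/def2-SVP, 10.5 kcal/mol at M06-2X/6-311+G(d,p), 8.3 kcal/mol at M06-2X/6-31G(d), 8.7 kcal/mol at ωB97X-D/def2-SVP and 11.4 kcal/mol at ωB97M-V/def2-TZVP. I take the shifts one by one. Set against B3LYP-D3(BJ)/def2-SVP, M06-2X/6-31G(d)//B3LYP-D3(BJ)/def2-SVP raises the barrier, counted from the separated molecules, by 1.6 kcal/mol; both barriers are in electronic energy in the gas phase. Set against B3LYP-D3(BJ)/def2-SVP, ωB97X-D/def2-SVP//B3LYP-D3(BJ)/def2-SVP raises the barrier, counted from the separated molecules, by 2.0 kcal/mol; both barriers are in electronic energy in the gas phase. Set against B3LYP-D3(BJ)/def2-SVP, M06-2X/6-311+G(d,p)//B3LYP-D3(BJ)/def2-SVP raises the barrier, counted from the separated molecules, by 3.8 kcal/mol; both barriers are in electronic energy in the gas phase.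

That leaves where the step leads. The step closes with a reaction energy that comes to -43.3 kcal/mol in electronic energy between the minima at the two ends of the path at ωB97M-V/def2-TZVP//B3LYP-D3(BJ)/def2-SVP in the gas phase. I also note a reaction energy that comes to -35.4 kcal/mol in electronic energy between the minima at the two ends of the path at B3LYP-D3(BJ)/def2-SVP in the gas phase. The two sides show a reaction energy that comes to -52.2 kcal/mol in electronic energy between the separate, relaxed molecules of the two sides at ωB97M-V/def2-TZVP//B3LYP-D3(BJ)/def2-SVP in the gas phase. The blind forecast of -50.0 kcal/mol for the reaction energy in electronic energy between the separate, relaxed molecules of the two sides at ωB97M-V/def2-TZVP//B3LYP-D3(BJ)/def2-SVP in the gas phase proved 2.2 kcal/mol too high.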